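In `CC/[C:9]([CH:2]=[CH2:6])=[CH:7]/[C:3](C)=[C:4]=O>>CC[C:9]1=[CH:2][CH2:6][C:4](=O)[C:3](C)=[CH:7]1`, C4 is the ketene carbon, bound to oxygen and to C3, and C3 bears a methyl group; C6, the other carbon of the bond to come, is the methylene end of a vinyl group whose inner carbon C2 stands on C9, and C9 bears an ethyl group. As drawn, from left to right, this step is a six-electron ring closure of a dienylketene to a cyclohexa-2,4-dienone. The reactant is an open chain with no ring: C7, a carbon with one hydrogen, is joined to C3 by a single bond and to C9 by a double bond, and the chain ends in the ketene oxygen on one side and in C6 on the other. The product is a cyclic ketone with six ring atoms and two ring double bonds. One bond is new on the product side, C4-C6, and it closes the ring; no bond between two atoms of the reactant is gone. C4 becomes the ketone carbon, with C3 and C6 as its carbon neighbours, and C6 becomes a ring methylene between C2 and C4. C4-C3 drops to a single bond, C7-C9 drops to a single bond and C2-C6 drops to a single bond, while C3-C7 rises to a double bond and C9-C2 rises to a double bond. Reaction energies are differences between the reactant and the product, each at its lowest located minimum; the comparison is of electronic energies in the gas phase; the two levels differ in how the energy is computed, not in the structures: the geometries are those of B3LYP-D3(BJ)/def2-SVP. This step's reaction energy reads -32.1 kcal/mol at B3LYP-D3(BJ)/def2-SVP and -28.8 kcal/mol at B3LYP-D3(BJ)/def2-TZVP: the reaction energy shifts by +3.3 kcal/mol. For this class (127 counted steps), shifts run from +2.5 kcal/mol to +4.2 kcal/mol in eight cases of ten, with a median of +3.3 kcal/mol; among those counted, this step lies inside that span. For a further step in this class, the reaction energy at B3LYP-D3(BJ)/def2-TZVP is estimated as the one at B3LYP-D3(BJ)/def2-SVP plus 3.3 kcal/mol, with a margin of 0.9 kcal/mol, that span's farthest reach from its median; the margin is on the shift between the two levels alone, not on how accurate either level is. Worked on this step, -32.1 kcal/mol plus 3.3 kcal/mol makes -28.8 kcal/mol: the value at B3LYP-D3(BJ)/def2-TZVP, to the tenth.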